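`O=C1CC[N+:8](=[CH2:1])[N-:3]1.N#CC[C:7]#[CH:6]>>N#CC[C:7]1=[CH:6][N:3]2C(=O)CC[N:8]2[CH2:1]1`

`O=C1CC[N+:8](=[CH2:1])[N-:3]1.Fc1c(F)c(F)c([C:7]#[CH:6])c(F)c1F>>O=C1CC[N:8]2[CH2:1][C:7](c3c(F)c(F)c(F)c(F)c3F)=[CH:6][N:3]12`

The two reactions shown share their class: either one, taken from left to right as drawn, is a 1,3-dipolar cycloaddition of an azomethine imine to an alkyne.

The cyanomethyl member and the pentafluorophenyl member share one left-hand molecule, the azomethine imine `[CH2:1]=[N+:8]1CCC(=O)[N-:3]1`: a five-membered ring holding the neighbouring nitrogens N3 and N8, with a ring carbonyl bonded to N3 and a methylene end, C1, doubly bonded to N8. N8 carries the formal positive charge, N3 the formal negative one. Beside it on the left stands a terminal alkyne, its triple bond joining C7 to the end carbon C6, which bears a hydrogen. The right-hand side of each reaction is one neutral molecule with two five-membered rings sharing the N3-N8 bond. Two bonds are new there, C1-C7 and N3-C6, and they close the second ring, made up of N3, N8, C1, C7 and C6. None of the drawn bonds breaks: C1-N8 drops to a single bond, and C7-C6 goes from triple to double.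

The one group that changes stands on C7, an atom whose bonds change, on both sides. In the cyanomethyl member it is a methylene carrying a cyano group; in the pentafluorophenyl member it is a benzene ring with five fluorines, joined to C7 through a ring carbon. On the right-hand side it hangs on the new ring at C7, between C1 and C6.

Lower means more negative or less positive, and a lower member is named only where the two differ by more than 1.0 kcal/mol; the reaction energies compared come from the single level B3LYP-D3(BJ)/def2-SVP, for the gas phase; for both members the reaction energy is taken between the separate, relaxed molecules of the two sides, right-hand side less left-hand side; structures are not part of the comparison: reactants and products are those of B3LYP-D3(BJ)/def2-SVP, and so are the harmonic frequencies; zero-point correction means adding, for each molecule, the energy that its harmonic vibrations keep at absolute zero.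

In electronic energy, -63.4 kcal/mol is computed as the reaction energy of the cyanomethyl member, -64.4 kcal/mol as that of the pentafluorophenyl member; the two differ by 1.0 kcal/mol: too close to call.

For the reaction energy in the zero-point-corrected energy the calculation returns -58.7 kcal/mol for the cyanomethyl member and -59.9 kcal/mol for the pentafluorophenyl member: a difference of 1.2 kcal/mol, and the pentafluorophenyl member lies lower.

Run the pentafluorophenyl member's reaction forwards and the cyanomethyl member's backwards, on paper: the energy of that exchange is the pentafluorophenyl member's reaction energy less the cyanomethyl member's.

As the kind of energy changes, the cyanomethyl member's reaction energy shifts by +4.7 kcal/mol, the pentafluorophenyl member's by +4.5 kcal/mol: the difference goes from -1.0 kcal/mol to -1.2 kcal/mol, a change of 0.2 kcal/mol.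

In this class, where 263 pairs of 257 reactions are counted, a pair's difference changes by a median of 0.1 kcal/mol, against 4.4 kcal/mol for a reaction energy alone, both as sizes; in eight pairs out of ten the change is 0.3 kcal/mol or less; ranking is possible in electronic energy for 197 pairs: in the zero-point-corrected energy the ranking comes out the same in 194, opposite in none, too close to call in 3; this pair was itself counted for the class.

If a pair is a new one of this class, take the difference as it stands in electronic energy and use that value in the zero-point-corrected energy: eight pairs out of ten stay within 0.3 kcal/mol; in 194 of the 197 ranked pairs the lower member stays the same; for a single reaction energy the median shift is 4.4 kcal/mol: at least twice a difference's 0.1 kcal/mol; the 0.3 kcal/mol reflects how the differences scatter, not how accurate the harmonic treatment is.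

In this pair the difference changes by 0.2 kcal/mol, within the rule's 0.3 kcal/mol; the call is too close in electronic energy; in the zero-point-corrected energy the lower reaction energy belongs to the pentafluorophenyl member.

How often such an estimate holds was counted on some computed cases of the class; for further cases it may hold less often.

B3LYP-D3(BJ)/def2-SVP puts the electronic reaction energies too low: on the same geometries ωB97M-V/def2-TZVP gives -61.2 kcal/mol for the cyanomethyl member and -60.8 kcal/mol for the pentafluorophenyl member. With zero-point energy, by the same corrections as above, they become -56.5 kcal/mol for the cyanomethyl member and -56.3 kcal/mol for the pentafluorophenyl member, so there the two reaction energies are too close to rank.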